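`C[Si](C)(C)[C:8](=[O:10])[CH:3]=[C:5]=[O:4].[CH2:6]=[O:2]>>C[Si](C)(C)[C:8]1=[CH:3][C:5](=[O:4])[O:2][CH2:6][O:10]1`

`C[Si](C)(C)[C:8](=[O:10])[CH:3]=[C:5]=[O:4].C[CH:6]=[O:2]>>C[Si](C)(C)[C:8]1=[CH:3][C:5](=[O:4])[O:2][C@H:6](C)[O:10]1`

Taken from left to right as drawn, the one reaction is a [4+2] cycloaddition of an alpha-oxoketene with a carbonyl compound to a 1,3-dioxin-4-one and so is the other.

One hydrogen on C6 of the carbonyl partner is swapped for a methyl group, and that swap is all that separates the hydrogen member from the methyl member. On the left-hand side of each stand two molecules: the alpha-oxoketene, with its trimethylsilyl group on C8, and the carbonyl compound, in which C6 is double-bonded to O2. In the alpha-oxoketene, C8 is double-bonded to O10, and the chain runs on through C3 to C5, which bears O4. On the right-hand side stands one molecule, a six-membered ring with two oxygens in the ring. The right-hand side has two bonds that the left-hand side lacks: O10-C6 forms and C5-O2 forms, and these close the ring. O10-C8 drops to a single bond, C3-C5 drops to a single bond, and C6-O2 drops to a single bond. C8-C3, single on the left, rises to a double bond. The methyl group sits directly on C6, one of the atoms whose bonds change: on the left it is on the carbonyl carbon, and on the right on the ring carbon between O2 and O10. In the hydrogen member a hydrogen holds that place.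

Neither the kind of energy nor the medium changes: each number is an electronic reaction energy in the gas phase; for both members the reaction energy is taken between the separate, relaxed molecules of the two sides, right-hand side less left-hand side; reaction energies are ranked with their signs, the more negative being the lower, and not ranked at 1.0 kcal/mol or less apart; the same structures, those optimised at B3LYP-D3(BJ)/def2-SVP, are used at both levels. The hydrogen member's reaction energy at B3LYP-D3(BJ)/def2-SVP amounts to -39.9 kcal/mol, the methyl member's to -37.6 kcal/mol, so that the hydrogen member lies 2.3 kcal/mol lower. At B3LYP-D3(BJ)/def2-TZVP, -33.7 kcal/mol is computed as the reaction energy of the hydrogen member, -30.6 kcal/mol as that of the methyl member; the two differ by 3.1 kcal/mol, with the hydrogen member the lower. The difference, the methyl member's reaction energy less the hydrogen member's, is itself a reaction energy: that of a formal exchange, the methyl member's reaction run forwards and the hydrogen member's run backwards. The shifts from B3LYP-D3(BJ)/def2-SVP to B3LYP-D3(BJ)/def2-TZVP are +6.2 kcal/mol (the hydrogen member) and +7.0 kcal/mol (the methyl member); that takes the difference from +2.3 kcal/mol to +3.1 kcal/mol: a change of 0.8 kcal/mol. In this class, where 824 pairs of 468 reactions are counted, 0.5 kcal/mol is the median size of a difference's change, 7.5 kcal/mol that of a reaction energy's shift; in eight pairs out of ten the change is 1.0 kcal/mol or less; a lower member can be named at B3LYP-D3(BJ)/def2-SVP in 551 pairs: at B3LYP-D3(BJ)/def2-TZVP the same member is lower in 502, the other in none, and the call is too close in 49; that count includes this pair. On a further pair from this class, the difference at B3LYP-D3(BJ)/def2-TZVP can be put equal to the one at B3LYP-D3(BJ)/def2-SVP, a rule that is off by 1.0 kcal/mol or less eight times out of ten; in 502 of the 551 ranked pairs the lower member stays the same; single reaction energies are shifted at least twice as much, 7.5 kcal/mol against 0.5 kcal/mol in the median; the counts compare one setting with the other and give no verdict on either level. Carried over unchanged, this pair's difference would be off by 0.8 kcal/mol, within the 1.0 kcal/mol allowed; the ranking is the same both times: the hydrogen member lies lower at B3LYP-D3(BJ)/def2-SVP and at B3LYP-D3(BJ)/def2-TZVP.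

How often such an estimate holds was counted on some computed cases of the class; for further cases it may hold less often.

B3LYP-D3(BJ)/def2-TZVP puts the reaction energies too high: on the same geometries ωB97M-V/def2-TZVP gives -39.3 kcal/mol for the hydrogen member and -37.1 kcal/mol for the methyl member.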